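Student: Both products come from one hydrogen moving across the same diene, so which double-bond geometry has which barrier, and how wide is the gap?

Start with what the drawing of the reactant, `N#Cc1ccc([CH2:5]/[CH:8]=[CH:7]\[CH:3]=[CH2:6])cc1`, tells you. C5 is a benzylic carbon: it carries the ring with the cyano group at its far end, the hydrogen H5, and the chain carbon C8. From C8 the chain runs through C7 and C3 to the terminal methylene carbon C6. The cyano group is remote from every reacting atom.

The bonds that change are the same on both paths. H5-C5 breaks and H5-C6 forms. C5-C8 rises to a double bond and C7-C3 rises to a double bond, while C8-C7 drops to a single bond and C3-C6 drops to a single bond. C6 ends up as a methyl group, and the ring now stands directly on the new C5-C8 double bond. The fork lies only in the geometry about that bond. The ZZ-alkenes path gives `[CH3:6]/[CH:3]=[CH:7]\[CH:8]=[CH:5]/c1ccc(C#N)cc1`, with the ring and C7 on the same side of C5-C8. The EZ-alkenes path gives `C/C=C\C=C\c1ccc(C#N)cc1`, with them on opposite sides.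

What would one expect from the structures alone? The forecaster pictured a cyclic array in which H5 bridges C5 and C6, and it reasoned that the two paths would differ only in where the ring on C5 points. To the forecaster, an inward ring would run into the hydrogens on C6 and C7 and would have to twist out of conjugation with the carbon chain. An outward ring should stay conjugated with the delocalized framework and should meet no partner. The forecaster thought that the cyano group would act alike on both paths and would only sharpen the advantage of the outward placement. The forecaster expected that the path placing the ring and C7 on opposite sides would have the lower barrier.

Before any energy, the convention: the level is ωB97M-V/def2-TZVP//B3LYP-D3(BJ)/def2-SVP in the gas phase and the energies are given in electronic energy, unless something else is named; a barrier is counted from the reactant at its lowest located minimum. The blind forecast that the EZ-alkenes path would have the lower barrier holds: the barrier in electronic energy above the reactant at its lowest located minimum at ωB97M-V/def2-TZVP//B3LYP-D3(BJ)/def2-SVP in the gas phase on the EZ-alkenes path, 35.3 kcal/mol, is lower than that on the ZZ-alkenes path, 37.6 kcal/mol. On the size of the separation, the blind forecast of 3.0 kcal/mol for the gap by which the EZ-alkenes path would lie below the other, both barriers taken in electronic energy above the reactant at its lowest located minimum at ωB97M-V/def2-TZVP//B3LYP-D3(BJ)/def2-SVP in the gas phase, came out 0.7 kcal/mol too large, which counts as a hit.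

Now follow the hydrogen to the saddle points. For what comes next, bond orders are Wiberg bond orders in the IAO basis and charges are IAO charges, at B3LYP-D3(BJ)/def2-SVP. In the optimised structure, H5-C6 at the ZZ-alkenes transition state, 1.44 Å, and H5-C5, 1.45 Å, are about the same. As to progress, H5-C5 and H5-C6 are about equally far along at the ZZ-alkenes transition state, and H5-C5 and H5-C6 are about equally far along at the EZ-alkenes transition state. Along the path as a whole, the transition state is central in both paths. Set side by side, the two paths are about the same in the H5-C6 distance, the H5-C5 distance, the charge on H5, the charge on C5 and the charge on C6, all at the transition state.

The product side is the next thing to look at: the reaction energy in electronic energy between the separate, relaxed molecules of the two sides at ωB97M-V/def2-TZVP//B3LYP-D3(BJ)/def2-SVP in the gas phase on the EZ-alkenes path, -4.6 kcal/mol, is lower than that on the ZZ-alkenes path, -2.3 kcal/mol. At the level of the geometries themselves, the barrier in electronic energy above the reactant at its lowest located minimum at B3LYP-D3(BJ)/def2-SVP in the gas phase on the ZZ-alkenes path, 33.1 kcal/mol, is higher than that on the EZ-alkenes path, 30.8 kcal/mol.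

That brings us to your question. From the common reactant, the barrier in electronic energy above the reactant at its lowest located minimum at ωB97M-V/def2-TZVP//B3LYP-D3(BJ)/def2-SVP in the gas phase of the ZZ-alkenes path lies 2.3 kcal/mol above that of the EZ-alkenes path. By these barriers, the EZ-alkenes path is favoured over the ZZ-alkenes path, of the paths computed.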